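`Brc1ccc([C:1](/[CH:4]=[CH:5]\[CH:8]=[CH2:7])=[CH2:6])cc1`

The bond to be made is C7-C6, a new carbon-carbon single bond between the two ends of an open chain, and no bond breaks. In the same step C8-C5 rises to a double bond and C4-C1 rises to a double bond. C7-C8 drops to a single bond, C5-C4 drops to a single bond, and C1-C6 drops to a single bond. With labels on the reacting atoms, the reaction is written `Brc1ccc([C:1](/[CH:4]=[CH:5]\[CH:8]=[CH2:7])=[CH2:6])cc1>>Brc1ccc([C:1]2=[CH:4][CH:5]=[CH:8][CH2:7][CH2:6]2)cc1`. The reactant is `[CH2:7]=[CH:8]/[CH:5]=[CH:4]\[C:1](=[CH2:6])c1ccc(Br)cc1`. Its carbon chain runs C6, C1, C4, C5, C8, C7, with double bonds drawn between C6 and C1, between C4 and C5, and between C8 and C7. Both chain ends, C6 and C7, are methylene groups. C4, C5 and C8 each carry one hydrogen atom. C1 carries no hydrogen; it bears the one substituent of the chain, a phenyl ring with a bromine atom in the para position. The ring carbon opposite the bromine atom is the one bonded to C1. The double bond between C4 and C5 is drawn cis, with C1 and C8 on the same side of it. The product is `Brc1ccc([C:1]2=[CH:4][CH:5]=[CH:8][CH2:7][CH2:6]2)cc1`, a cyclohexadiene: a six-membered carbon ring with two double bonds. Round this ring the atoms run C1, C4, C5, C8, C7, C6. The bromophenyl group remains on C1, which is now a ring atom and one end of a ring double bond. The former chain ends C6 and C7 are now neighbouring methylene groups of the ring, with C6 attached to C1. C4, C5 and C8 keep their hydrogen atoms, and the bromine atom remains para on the phenyl ring. A card of this reaction's class is counted over 39 reactions that we have computed ourselves, each with a path that joins its two ends; each is, as drawn, a 6 pi electrocyclic ring closure; all of them start from a 2-substituted hexatriene. The level is ωB97M-V/def2-TZVP//B3LYP-D3(BJ)/def2-SVP in the gas phase, the energies are electronic, and a barrier counts from the minimum at the reactant end of the path. On the card the middle eight tenths of the barriers run from 21.2 kcal/mol to 24.1 kcal/mol, around a median of 22.8 kcal/mol. The card's test on itself: each member is left out in turn and given the median of the others; the mean absolute error is 1.0 kcal/mol, and 90% of the estimates lie within two kcal/mol. Left out in its turn, this reaction is given 22.8 kcal/mol. Calculated, the barrier is 23.2 kcal/mol. Against the card's middle eight tenths this barrier lies inside the span. At 0.4 kcal/mol too low, the estimate's miss is smaller than the card's mean error of 1.0 kcal/mol. At the saddle point, for C7-C6 the card's middle eight tenths run from 2.27 Å to 2.29 Å, the card's estimate is 2.28 Å, the calculated length 2.27 Å. Judged by how far the bond changes have come, the transition state is central.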